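The reaction as drawn is `[H]/N=[C:8](/C)[CH2:9]/[N:4]=[CH:7]/C>>[H]/N=[C:8](/C)[N:4]1[C@H:7](C)[CH2:9]1`. The steps classed with this one are steps that start from one molecule, taken from a public data set and computed anew; they share one pattern of bonds with it: a carbon-carbon bond forms, a carbon-nitrogen bond forms, a carbon-carbon bond breaks and a carbon-nitrogen double bond becomes a single bond. Of a structure only the changing bonds, and which of them have an atom in common, decide on membership; 10 non-hydrogen atoms is the largest member's size.

The bonds to be made are C9-C7 and C8-N4, the bond to be broken is C9-C8, and C7-N4 drops to a single bond. The reactant is an open chain of two imine units linked through a methylene group. C8 is the carbon of one imine unit: it carries a methyl group, a double bond to a nitrogen that bears one hydrogen, and a single bond to C9. C9 is the methylene carbon, with two hydrogens, and its other neighbour is N4. N4 is the nitrogen of the second imine unit and bears no hydrogen; its double bond runs to C7, which carries one hydrogen and a methyl group. The reacting atoms stand in the chain in the sequence C8, C9, N4, C7. Each new bond joins two atoms with one common neighbour: N4 lies between C9 and C7, and C9 lies between C8 and N4. The product is an aziridine, with a new three-membered ring of N4, C7 and C9. The ring nitrogen N4 now bears C8, which makes the group on it an amidine unit, and C7 is a ring stereocentre with the configuration drawn.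

Gas phase, electronic energies, barriers from the minimum at the reactant end of the path; the geometries come from B3LYP-D3(BJ)/def2-SVP. This step's barrier is 89.5 kcal/mol at B3LYP-D3(BJ)/def2-SVP and 86.0 kcal/mol at ωB97M-V/def2-TZVP: it moves by -3.5 kcal/mol. Of its class 101 steps are computed alike: for them that move has a median of -0.3 kcal/mol, and eight of ten lie between -3.8 kcal/mol and +4.2 kcal/mol: this step lies inside that span. A small median move, -0.3 kcal/mol: the allowance is what to mind; the barrier at ωB97M-V/def2-TZVP of a next step computed alike is estimated by its barrier at B3LYP-D3(BJ)/def2-SVP with the class's median added, give or take 4.5 kcal/mol: eight of ten or more of the counted steps lay inside. If nothing is added, this step's barrier at B3LYP-D3(BJ)/def2-SVP is 3.5 kcal/mol off the one at ωB97M-V/def2-TZVP; once the median is added the distance is 3.2 kcal/mol (the sum: 89.2 kcal/mol): within the allowance. The 101 steps counted include this step.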